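In `[H]/N=[C:5](\[NH2:1])[CH:2](C)C[C:3](O)=[O:7]>>C[CH:2]1C[C:3]1(O)[OH:7].N=[C:5]=[NH:1]` the bonds to be made are C2-C3 and O7-H1, and the bonds to be broken are C2-C5 and N1-H1. The steps of one class all share one pattern of changing bonds between the same elements; in this step a carbon-carbon bond forms, a hydrogen-oxygen bond forms, a carbon-carbon bond breaks, a hydrogen-nitrogen bond breaks, a carbon-nitrogen single bond becomes a double bond and a carbon-oxygen double bond becomes a single bond; the members are steps that start from one molecule, taken from a public data set and computed anew. In the steps of one class the same bonds change and the same ones share an atom; the members have at most 10 non-hydrogen atoms. The reactant `[H]/N=[C:5](\[NH2:1])[CH:2](C)C[C:3](=[O:7])O` is a carboxylic acid with an amidine group on its chain. C2 carries a hydrogen, a methyl group, the amidine carbon C5 and a methylene group, and that methylene group links C2 to C3, the carboxyl carbon. C3 bears a hydroxyl group and the carbonyl oxygen O7. C5 bears an imine nitrogen and N1, an amino nitrogen with two hydrogens, one of them H1. At the saddle point the reacting atoms C2, C3, O7, H1, N1 and C5 form a ring of six atoms. C5-N1 rises to a double bond, and C3-O7 drops to a single bond. In the product `C[CH:2]1C[C:3]1(O)[OH:7]` the new C2-C3 bond closes a three-membered carbon ring through the methylene group, and C3 now bears two hydroxyl groups. The other product, `N=[C:5]=[NH:1]`, is carbodiimide, with C5 doubly bonded to two nitrogens, one of them N1. Gas phase, electronic energies, barriers from the minimum at the reactant end of the path; the geometries come from B3LYP-D3(BJ)/def2-SVP. At M06-2X/def2-TZVP this step's barrier is 94.3 kcal/mol, at ωB97M-V/def2-TZVP 98.3 kcal/mol: a move by +4.0 kcal/mol. Its class, 60 steps computed alike, has a median of +0.2 kcal/mol for that change, with eight of ten from -0.9 kcal/mol to +2.9 kcal/mol: this step lies over the upper end of that span. A small median move, +0.2 kcal/mol: the allowance is what to mind; for a next step of this class computed alike, add the class's median to its barrier at M06-2X/def2-TZVP and allow 2.7 kcal/mol either way for the barrier at ωB97M-V/def2-TZVP: it held in eight of ten or more of these steps. If nothing is added, this step's barrier at M06-2X/def2-TZVP is 4.0 kcal/mol off the one at ωB97M-V/def2-TZVP; the class's median added gives a sum of 94.5 kcal/mol, 3.8 kcal/mol away: outside the allowance. The 60 steps counted include this step.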